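`C[C:6]#[N+:9][C-:4](C(F)(F)F)[C:7](C)=[O:8]>>C[c:6]1[n:9][c:4](C(F)(F)F)[c:7](C)[o:8]1`

`C[C:6]#[N+:9][C-:4](C)[C:7](C)=[O:8]>>C[c:6]1[n:9][c:4](C)[c:7](C)[o:8]1`

Each of the two reactions drawn here, read from left to right, is a ring closure of a C-acyl nitrile ylide to an oxazole.

The single change between the two structures is the group on C4: a trifluoromethyl group in the trifluoromethyl member, a methyl group in the methyl member. The rest of the skeleton is common to both. Each reactant is an open chain with formal charges: N9 bears the positive charge and C4 the negative one. C6 carries a methyl group and is triply bonded to N9, and N9 is joined to C4. C4 also bears an acetyl group, whose carbonyl carbon is C7 and whose oxygen is O8. In both reactions C6-O8 forms, the one new bond, and no bond breaks. C6-N9 drops to a double bond, C7-O8 drops to a single bond and C4-C7 rises to a double bond, and the formal charges vanish. The varied group stands on C4, which is neither end of the new bond: C4 is bonded to N9 and to C7, and these two are the neighbours of C6 and O8 respectively. Each product is a neutral five-membered oxazole ring. Around that ring run O8, C6, N9, C4 and C7, with a methyl group on C6, a methyl group on C7 and the varied group on C4.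

Gaps of 1.0 kcal/mol or less are left uncalled; either member's barrier starts from the reactant at its lowest located minimum; no structure is optimised anew in the solvent model: the geometries are the gas-phase ones; the kind of energy and the level stay the same throughout: electronic energy, at B3LYP-D3(BJ)/def2-SVP. In the gas phase one finds a barrier of 1.2 kcal/mol for the trifluoromethyl member and of 2.1 kcal/mol for the methyl member; at 0.9 kcal/mol apart the two are too close to call. The trifluoromethyl member's barrier stands at 1.6 kcal/mol and the methyl member's at 3.6 kcal/mol in a conductor-like polarizable continuum model of acetonitrile; the trifluoromethyl member's is the lower by 2.0 kcal/mol. With the change of medium the trifluoromethyl member's barrier moves by +0.4 kcal/mol and the methyl member's by +1.5 kcal/mol; the gap, the methyl member's barrier less the trifluoromethyl member's, goes from +0.9 kcal/mol to +2.0 kcal/mol: a move of 1.1 kcal/mol. Over 39 counted pairs, made of 40 reactions of this class, a barrier's move has a median size of 1.4 kcal/mol, a gap's move one of 0.5 kcal/mol, and eight of ten gaps move by no more than 1.1 kcal/mol; where the gap is called in the gas phase, in 22 pairs, the order holds in the conductor-like model of acetonitrile in 14, turns in none and is too close to call in 8; this pair is one of those counted. Turning to a further pair of the class, the gap in the gas phase stands for the gap in the conductor-like model of acetonitrile, give or take 1.1 kcal/mol in eight cases of ten; a single barrier is another matter: its median move, 1.4 kcal/mol, is at least twice the gap's, 0.5 kcal/mol; these numbers are on the change of medium alone, not on how true the continuum model is. For this pair the gap's move is 1.1 kcal/mol: within the 1.1 kcal/mol that covers eight cases of ten; the order of the two is too close to call in the gas phase and called in the conductor-like model of acetonitrile, with the trifluoromethyl member the lower.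

How often such an estimate holds was counted on some computed cases of the class; for further cases it may hold less often.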